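`Cl[C:8]1=[CH:9]C[CH:5]=[CH:6]1.O=C[CH:4]=[CH2:3]`

Two new bonds have to be made: C9-C3 forms and C5-C4 forms. Nothing is broken outright. The partners are the chlorinated cyclopentadiene `Cl[C:8]1=[CH:9]C[CH:5]=[CH:6]1` and the unsaturated aldehyde `O=C[CH:4]=[CH2:3]`, and the bicyclic product is `O=C[C@@H:4]1[C@H:5]2C[C@H:9]([C:8](Cl)=[CH:6]2)[CH2:3]1`.

What happens to the double bonds as drawn? In the diene, C9-C8 drops to a single bond and C6-C5 drops to a single bond, while C8-C6 between them rises to a double bond. In the aldehyde, C3-C4 drops to a single bond. Chlorine stays on C8, and the aldehyde group stays on C4, next to the new link to C5.

What does the saddle point look like? The reacting atoms C3, C4, C5, C6, C8 and C9 form a ring of six atoms there. The approach is endo, and the aldehyde partner is s-cis.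

How high is the barrier, and from where is it counted? Here a convention is needed: the level is B3LYP-D3(BJ)/def2-SVP in the gas phase and the energies are given in electronic energy, unless something else is named; a barrier is counted from the separated molecules. All structures along the step, the saddle point and the minima on both sides, were optimised there; any other level enters as a single point on those structures. For this cycloaddition the optimised structures yield a barrier in electronic energy above the separated molecules at B3LYP-D3(BJ)/def2-SVP in the gas phase that comes to 5.7 kcal/mol. The product side is reached with a -27.5 kcal/mol reaction energy in electronic energy between the separate, relaxed molecules of the two sides at B3LYP-D3(BJ)/def2-SVP in the gas phase.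

What does a change of basis set alone do to these two numbers? The calculation finds a barrier in electronic energy above the separated molecules at B3LYP-D3(BJ)/6-31G(d)//B3LYP-D3(BJ)/def2-SVP in the gas phase that comes to 6.0 kcal/mol. As for the shift, going from B3LYP-D3(BJ)/def2-SVP to B3LYP-D3(BJ)/6-31G(d)//B3LYP-D3(BJ)/def2-SVP, in electronic energy in the gas phase, moves the barrier, counted from the separated molecules, by 0.3 kcal/mol, which counts as about the same. For the product side the single points return a -27.5 kcal/mol reaction energy in electronic energy between the separate, relaxed molecules of the two sides at B3LYP-D3(BJ)/6-31G(d)//B3LYP-D3(BJ)/def2-SVP in the gas phase.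

What comes out at the remaining level, whose name differs in both parts? The single points lead to a barrier in electronic energy above the separated molecules at M06-2X/def2-TZVP//B3LYP-D3(BJ)/def2-SVP in the gas phase that comes to 11.5 kcal/mol. The bicyclic product lies at a -26.6 kcal/mol reaction energy in electronic energy between the separate, relaxed molecules of the two sides at M06-2X/def2-TZVP//B3LYP-D3(BJ)/def2-SVP in the gas phase. Set against the level of the geometry, going from B3LYP-D3(BJ)/def2-SVP to M06-2X/def2-TZVP//B3LYP-D3(BJ)/def2-SVP, in electronic energy in the gas phase, raises the barrier, counted from the separated molecules, by 5.9 kcal/mol.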